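A methyl group on one ring carbon and an oxazole ring on another: that is what catches your eye in `C[C:7]1=[CH:6][C@H:1](c2ncco2)[O:3]1>>C[C:7](/[CH:6]=[CH:1]/c1ncco1)=[O:3]`. The step drawn here, read from left to right, is a four-electron ring opening of a 2H-oxete. What exactly is the ring on the left? It has four members, C1, C6, C7 and O3 in that order around it, with O3 closing back on C1. C6 and C7 share the ring's one double bond, and O3 links C7 to C1 through two single bonds. Which atom carries what? C7 bears the methyl group and no hydrogen. C6 bears one hydrogen and nothing else beyond its two ring neighbours. C1 is the saturated ring carbon: it bears one hydrogen and the oxazole ring, joined through the oxazole carbon that stands between that ring's nitrogen and its oxygen. With four different neighbours, C1 is a stereocentre as drawn. So the oxazole ring stands on C1, one of the two carbons that carry O3, and the methyl group stands on C7, the other one.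

Which bonds change? O3-C1 breaks, and the ring is open. Three further bonds change their order. O3-C7 rises to a double bond. C6-C1 rises to a double bond. C7-C6 drops to a single bond. The oxazole ring takes no part in any of these changes.

What do you have on the right, then? An open chain with two new double bonds: a ketone at C7, which now bears O3 as its carbonyl oxygen beside the methyl group, and an alkene between C6 and C1, drawn trans. C1 bears the oxazole ring and one hydrogen and is now an alkene carbon with three neighbours.

The geometries come from B3LYP-D3(BJ)/def2-SVP; the barriers, electronic energies in the gas phase, count from the reactant at its lowest located minimum. Between B3LYP/def2-SVP and B3LYP-D3(BJ)/def2-SVP this step's barrier moves by -0.2 kcal/mol: from 19.3 kcal/mol to 19.1 kcal/mol. That move has a median of -0.5 kcal/mol in its class (206 steps computed alike) and runs from -0.9 kcal/mol to 0.0 kcal/mol in eight of ten: this step lies inside that span. Between B3LYP/def2-SVP and B3LYP-D3(BJ)/def2-SVP the class's median move is small, -0.5 kcal/mol: on a next step of this class computed alike it is the allowance that counts: 0.5 kcal/mol around the barrier at B3LYP/def2-SVP with the median added, as in eight of ten or more of these steps. Tried on this step: 18.8 kcal/mol expected, 19.1 kcal/mol found at B3LYP-D3(BJ)/def2-SVP: off by 0.3 kcal/mol, inside the allowance.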